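The bonds to be made and broken stand in `C[C@H:7]1[CH:9]=[C:4](CC#N)[CH2:3][S:5]1(=O)=O>>C/[CH:7]=[CH:9]/[C:4](CC#N)=[CH2:3].O=[S:5]=O`: C7-S5 and C3-S5 break, C7-C9 and C4-C3 each rises to a double bond, and C9-C4 drops to a single bond. As drawn, from left to right, this step is a cheletropic loss of sulfur dioxide from a 3-sulfolene to a diene. The reactant, `C[C@H:7]1[CH:9]=[C:4](CC#N)[CH2:3][S:5]1(=O)=O`, is a five-membered cyclic sulfone. Its ring double bond lies between C9 and C4, and S5 carries two oxygens, each drawn with a double bond. C7 bears a methyl group and a hydrogen and is the one stereocentre of the reactant. C3 is a methylene carbon with no substituent. C4 bears a cyanomethyl group, and C9 bears a hydrogen; the two carbons attached to sulfur, C7 and C3, are differently substituted. The product side holds two molecules. The first, `[CH2:3]=[C:4](/[CH:9]=[CH:7]/C)CC#N`, is an open-chain diene in which C3 is the methylene end of the new C4-C3 double bond. The new C7-C9 double bond is drawn trans, with the methyl group on C7, and the stereocentre at C7 is gone. The second, `O=[S:5]=O`, is sulfur dioxide: S5 with its two oxygens and no bond to carbon. No new connection appears between atoms that were unbonded in the reactant, since each new double bond joins two atoms already bonded in the ring.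

The two reaction energies told here are taken between the separate, relaxed molecules of the two sides, as the product side's energy less the reactant side's; the geometries, the harmonic frequencies and the energies all come from one level, B3LYP-D3(BJ)/def2-SVP in the gas phase; the class is one in which one molecule becomes two; free energies are for ideal gases at 298.15 K, each species at 1 atm. This step's reaction energy: 7.2 kcal/mol in electronic energy, -9.3 kcal/mol in free energy; the correction is -16.5 kcal/mol. By itself the entropy term is -14.0 kcal/mol: each of the two products has translation and rotation of its own, where the one reactant had a single share; zero-point energy and thermal enthalpy make up the other -2.5 kcal/mol of the correction. Class aside, over 8,144 computed steps in which one molecule becomes two, none larger than 24 non-hydrogen atoms, the median correction is -15.1 kcal/mol, four in five from -17.1 kcal/mol to -13.3 kcal/mol; without a class to go by, the estimate is the electronic reaction energy less 15.1 kcal/mol, give or take 2.0 kcal/mol. That margin comes from the steps counted, most of which lose a small molecule, and does not hold for every class: many steps that split a molecule take off about 18 kcal/mol. In this one class 493 steps are counted: median correction -16.5 kcal/mol, four fifths of them between -17.4 kcal/mol and -15.9 kcal/mol; the step told here stands inside that range. The finer rule puts the reaction energy in free energy of a further step of the class at its electronic reaction energy less 16.5 kcal/mol, margin 0.9 kcal/mol, that range's farthest reach from its median; neither margin says how accurate a reaction energy is at this level: each measures the spread of the correction. On this step, by the count of molecules alone, 7.2 kcal/mol less 15.1 kcal/mol gives -7.9 kcal/mol, 1.4 kcal/mol from the computed -9.3 kcal/mol: inside the count's margin of 2.0 kcal/mol. With the class's median, 7.2 kcal/mol less 16.5 kcal/mol, the estimate for this step, -9.3 kcal/mol, meets the computed value to the tenth; the nearer estimate is the class's. B3LYP-D3(BJ)/def2-SVP puts this step's electronic reaction energy too low: on the same geometries ωB97M-V/def2-TZVP gives +16.1 kcal/mol.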